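Student: Which bonds change when this sulfur compound rearranges, in what sequence, and how high is the barrier?

Tutor: Let us read the drawing from left to right: `C[S@@:3]([CH2:2][C:4](Cl)=[CH2:5])=[N:7]C(=O)c1cc(F)cc(F)c1>>C[S:3][N:7](C(=O)c1cc(F)cc(F)c1)[CH2:5][C:4](Cl)=[CH2:2]`. S3 carries a methyl group, the methylene carbon C2 and a double bond to N7. N7 carries a benzoyl group whose six-membered ring holds two fluorine atoms, both meta to the carbonyl group. Next to C2 stands C4, which bears the chlorine atom and a double bond to the terminal methylene carbon C5. S3 is drawn with a defined configuration. On the right-hand side S3 keeps its methyl group and holds a single bond to N7, which now carries C5 and the benzoyl group, while C4 keeps its chlorine atom and is doubly bonded to C2. Reading outward from N7 in the reactant, the atoms N7, S3, C2, C4 and C5 form a chain of five atoms, and the new bond joins its two ends. So C5-N7 forms, C2-S3 breaks, C5-C4 drops to a single bond and C4-C2 rises to a double bond.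

As drawn, from left to right, this step is a [2,3] rearrangement of an allyl sulfilimine to an N-allyl sulfenamide.

Throughout, energies are given in electronic energy at B3LYP-D3(BJ)/def2-SVP in the gas phase and a barrier is counted from the minimum at the reactant end of the path, unless something else is named. Likewise, by bond order is meant the Wiberg bond order in the IAO basis, by charge the IAO charge.

Where on the path does the transition state lie? The transition state lies at 45% of the stretch of the path in which the bonds change. At that place, look at C5 and N7 and at C2 and S3. 45% of the way along the stretch of the path in which the bonds change, the electronic energy at B3LYP-D3(BJ)/def2-SVP in the gas phase lies 11.0 kcal/mol above the minimum at the reactant end of the path; C5-N7 measures 2.29 Å (bond order 0.28), C2-S3 measures 2.43 Å (0.40). In the calculation, the climb comes out as an 11.0 kcal/mol barrier at B3LYP-D3(BJ)/def2-SVP in the gas phase, in electronic energy, above the minimum at the reactant end of the path. Beside it stands a 21.8 kcal/mol barrier at ωB97M-V/def2-TZVP//B3LYP-D3(BJ)/def2-SVP in the gas phase, in electronic energy, above the minimum at the reactant end of the path.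

Do C2-S3 and C5-N7 change together, or one after the other? Along the path C2-S3 changes before C5-N7. C2-S3 has made half of its change by 43% of the stretch of the path in which the bonds change, and C5-N7 has made half of its change by 62% of that stretch. Which of C2-S3 and C5-N7 has come further at the transition state? At the transition state, C5-N7 is less advanced than C2-S3. How do C5-N7 and C2-S3 place the transition state on the scale of early and late? Early or late is judged here by the bond orders: on average the two forming and breaking bonds have come 40% of their way at the transition state (early under 40%, late over 60%), which makes it central; the place on the way, in per cent of the stretch, is a second measure. The path runs in one stage.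

Now look again at C5-N7 and C2-S3. 76% of the way along the stretch of the path in which the bonds change, the electronic energy at B3LYP-D3(BJ)/def2-SVP in the gas phase lies 2.6 kcal/mol above the minimum at the reactant end of the path; C5-N7 measures 1.82 Å (bond order 0.70), C2-S3 measures 2.69 Å (0.14). At 76% of that stretch the path is not yet at its end: the energy there lies 27.6 kcal/mol above the minimum at the product end of the path. For the step as a whole, the calculation gives a -25.0 kcal/mol reaction energy at B3LYP-D3(BJ)/def2-SVP in the gas phase, in electronic energy, between the minima at the two ends of the path. A basis as small as def2-SVP describes oxidised sulfur poorly. This step's reaction energy is better taken from ωB97M-V/def2-TZVP, which on the same geometries gives -19.1 kcal/mol.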